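What happens along the path on which `[C-:1]#[N+:2][CH2:4]C(OC)OC` turns into `COC(CC#N)OC`, and how high is the barrier?

The bond C4-C1 has to form and the bond C4-N2 has to break. One bond forms and one breaks, and both of them involve C4. In the labelled reactant, `COC(OC)[CH2:4][N+:2]#[C-:1]`, the methylene carbon C4 is attached to N2, N2 bears a formal positive charge, and the terminal carbon C1 bears a formal negative charge. In the labelled product, `COC(OC)[CH2:4][C:1]#[N:2]`, C4 is attached to C1, N2 is the terminal atom, and neither atom bears a formal charge. C1 and N2 are joined by a triple bond in both drawings. The carbon with the two methoxy groups stays attached to C4 in reactant and product alike. The change is therefore a shift of C4 from one end of that triple bond to the other, and reactant and product are isomers.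

Three questions are open. How high is the barrier? Where on the path does the transition state lie? And do the two bonds change together or one after the other?

Two conventions come in here. What follows is electronic energy at B3LYP-D3(BJ)/def2-SVP in the gas phase wherever nothing else is named, with each barrier counted from the minimum at the reactant end of the path. By bond order is meant the Wiberg bond order in the IAO basis, by charge the IAO charge.

Near the start of the stretch, the atoms to look at are C4, C1 and N2, and the measures are the distances from C4 to each of the other two. In the calculation, 2% into the stretch of the path in which the bonds change, the electronic energy at B3LYP-D3(BJ)/def2-SVP in the gas phase stands at 19.5 kcal/mol above the minimum at the reactant end of the path; C4-C1 is 2.27 Å long (bond order 0.06), C4-N2 is 1.48 Å long (0.93).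

The next thing to locate is the top of the climb. The calculation finds that the transition state lies at 54% of the stretch of the path in which the bonds change. The character of this saddle point comes next: judged by how far the bond changes have come, the transition state is central. To get from reactant to product, the molecule has to cross a barrier of 44.0 kcal/mol in electronic energy above the minimum at the reactant end of the path at B3LYP-D3(BJ)/def2-SVP in the gas phase. Beside it stands a barrier of 38.2 kcal/mol in electronic energy above the minimum at the reactant end of the path at ωB97M-V/def2-TZVP//B3LYP-D3(BJ)/def2-SVP in the gas phase.

Past the saddle point, on the way to the product end, the same two distances are the ones to read again, along with their bond orders. On the computed path, 74% into the stretch of the path in which the bonds change, the electronic energy at B3LYP-D3(BJ)/def2-SVP in the gas phase stands at 38.3 kcal/mol above the minimum at the reactant end of the path; C4-C1 is 1.65 Å long (bond order 0.79), C4-N2 is 2.00 Å long (0.23).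

The remaining question concerns how the two bond changes relate to each other along the stretch. Each change has a midpoint, and these two midpoints are the places to compare. C4-C1 reaches half of its change at 55% of the stretch of the path in which the bonds change, and C4-N2 reaches half of its change at 51% of that stretch. The overall shape of the path closes the answer: along the path the bonds change in one stage.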